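Only the structures, the bonds that change, the level, the medium and the question lay before the forecaster; no number from the calculation lay there. The reaction as drawn is `O=[c:6]1[o:4][n:3][c:1](-[c:5]2ccccc2-c2cccnc2)[o:2]1>>O=[C:6]=[O:4].c1cncc(-c2cccc[c:5]2[N:3]=[C:1]=[O:2])c1`. As drawn, from left to right, this step is a loss of carbon dioxide from a dioxazolone to an isocyanate (the Lossen type). The reactant `O=[c:6]1[o:4][n:3][c:1](-[c:5]2ccccc2-c2cccnc2)[o:2]1` holds a five-membered ring, which runs through C1, O2, C6, O4 and N3. C6 also carries a carbonyl oxygen outside the ring. C1 is joined to C5 of a benzene ring, and the ring position next to C5 bears a pyridine ring. Across the reaction arrow, C5-N3 forms, while C5-C1, N3-O4 and C6-O2 break. C6 leaves with O4 and the carbonyl oxygen as carbon dioxide, `O=C=O`. C1 stays with O2 and N3 in the isocyanate `O=C=Nc1ccccc1-c1cccnc1`.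

The forecaster reasoned that the weak N3-O4 bond should act as the trigger of the whole change. It reasoned that C6 would release carbon dioxide by letting C6-O2 go as N3-O4 stretched. C5 was expected to slide from C1 onto the electron-poor N3 in the same motion. Breaking N3-O4 in the ring should cost energy. The forecaster argued that the two stable fragments would deliver much of the driving force during the step itself. The barrier was expected to come from the balance of that cost and that driving force. The forecaster reasoned that C5-N3 should still be long at the saddle point because the migrating carbon would only be starting to bond. It expected C6-O2 to be only modestly stretched, since carbon dioxide would depart once N3-O4 cleavage had begun. The large release of energy would push the saddle toward the reactant side, but the forecaster reasoned that several bonds changing at once should place it central.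

Energies come next. The level is ωB97M-V/def2-TZVP//B3LYP-D3(BJ)/def2-SVP in the gas phase and the energies are given in electronic energy with zero-point energy, unless something else is named; a barrier is counted from the reactant at its lowest located minimum. For the overall change, the calculation places a -43.2 kcal/mol reaction energy in electronic energy with zero-point energy between the separate, relaxed molecules of the two sides at ωB97M-V/def2-TZVP//B3LYP-D3(BJ)/def2-SVP in the gas phase. With the saddle point and the minima on both sides kept as optimised at B3LYP-D3(BJ)/def2-SVP, the barrier in electronic energy with zero-point energy above the reactant at its lowest located minimum in the gas phase comes to 34.8 kcal/mol at B3LYP-D3(BJ)/def2-SVP, 31.2 kcal/mol at B3LYP-D3(BJ)/def2-TZVP, 41.1 kcal/mol at M06-2X/6-311+G(d,p), 42.4 kcal/mol at PBE0-D3(BJ)/def2-SVP and 39.0 kcal/mol at ωB97M-V/def2-TZVP. The blind forecast of 30.0 kcal/mol for the barrier in electronic energy with zero-point energy above the reactant at its lowest located minimum at ωB97M-V/def2-TZVP//B3LYP-D3(BJ)/def2-SVP in the gas phase was 9.0 kcal/mol too low. Going from the gas phase to the SMD (solvation model based on density) continuum model of acetonitrile at B3LYP-D3(BJ)/def2-SVP, in electronic energy, moves the barrier, counted from the reactant at its lowest located minimum, by 0.2 kcal/mol, which counts as about the same. Going from the gas phase to the SMD (solvation model based on density) continuum model of toluene at B3LYP-D3(BJ)/def2-SVP, in electronic energy, moves the barrier, counted from the reactant at its lowest located minimum, by 0.1 kcal/mol, which counts as about the same.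

The saddle point itself comes with a single imaginary frequency of 440i cm-1, and the path runs in one stage. N3-O4 makes up 43% of the stretching of the four forming and breaking bonds in the imaginary mode, and C6-O2 makes up 36% of the stretching of the four forming and breaking bonds in the imaginary mode. C5-N3 makes up 20% of the stretching of the four forming and breaking bonds in the imaginary mode, and C5-C1 makes up 1% of the stretching of the four forming and breaking bonds in the imaginary mode.

Now the geometry of the bonds in turn. The new bond in the isocyanate stands with a C5-N3 distance of 1.39 Å at the product end of the path, and the optimised saddle point has a C5-N3 distance of 2.14 Å at the transition state. The forecast of 2.05 Å for C5-N3 was 0.09 Å too short, which counts as a hit. On the side of the departing carbon dioxide, the ring has a C6-O2 distance of 1.38 Å at the reactant end of the path, and the saddle point shows a C6-O2 distance of 2.07 Å at the transition state. The forecast of 1.55 Å for C6-O2 was 0.52 Å too short. The reactant also has an N3-O4 distance of 1.41 Å at the reactant end of the path and a C5-C1 distance of 1.47 Å. The saddle point shows an N3-O4 distance of 1.94 Å at the transition state and a C5-C1 distance of 1.53 Å.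

Electronic structure gives a second view of the same point. By bond order is meant the Wiberg bond order in the IAO basis, by charge the IAO charge, at B3LYP-D3(BJ)/def2-SVP. The bonds that break stand as C5-C1 with a bond order of 0.85 at the transition state, N3-O4 with a bond order of 0.35 and C6-O2 with a bond order of 0.23. The new bond appears as C5-N3 with a bond order of 0.18. The carbon-oxygen bonds of the two fragments appear as C1-O2 with a bond order of 1.49 and O4-C6 with a bond order of 1.65. Charges on the ring oxygens come next. The reactant has O2 with a charge of -0.29 e at the reactant end of the path and O4 with a charge of -0.21 e. The saddle point has O2 with a charge of -0.45 e at the transition state and O4 with a charge of -0.31 e.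

What remains is the place of the saddle point on the path. C5-N3 has made 16% of its change in bond order, and C5-C1 has made 19% of its change in bond order. N3-O4 has made 65% of its change in bond order, and C6-O2 has made 77% of its change in bond order. On average the four forming and breaking bonds stand at 44% of their change in bond order, and the structure has a synchronicity of 0.60 at the transition state. The blind forecast that the transition state would be central holds: the saddle point is central.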